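Look at what sits on and next to the reacting atoms in this reaction: `COC(=O)[C:7](C(C)=O)=[N+:9]=[N-:5].C[C:6]#[C:3]C(F)F>>COC(=O)[C@:7]1(C(C)=O)[N:9]=[N:5][C:3](C(F)F)=[C:6]1C`. The step drawn here, read from left to right, is a 1,3-dipolar cycloaddition of a diazo compound to an alkyne. What do you find on C7 in the diazo compound `COC(=O)[C:7](=[N+:9]=[N-:5])C(C)=O`? It bears two carbonyl groups, a methyl ester and an acetyl group, and it is doubly bonded to N9, which is doubly bonded in turn to the terminal nitrogen N5. As drawn, N9 has the formal positive charge and N5 the formal negative charge. And the alkyne `C[C:6]#[C:3]C(F)F`? Its triple bond joins C6 and C3. C6 bears a methyl group, and C3 bears a difluoromethyl group, with two fluorine atoms and one hydrogen on that carbon. Which bonds must change? Two bonds form: C7-C6 joins the diazo carbon to the alkyne carbon with the methyl group, and N5-C3 joins the terminal nitrogen to the alkyne carbon with the difluoromethyl group. In the same step C7-N9 drops to a single bond and C6-C3 drops to a double bond. What is new in the product `COC(=O)[C@:7]1(C(C)=O)[N:9]=[N:5][C:3](C(F)F)=[C:6]1C`? It has a five-membered ring of C7, N9, N5, C3 and C6, and both formal charges are gone. C7 is now a stereocentre, bonded to four different groups: the ester, the acetyl group, N9 and C6. Barriers from the complex of the two partners, in electronic energy, in the gas phase, on geometries optimised at B3LYP-D3(BJ)/def2-SVP. At M06-2X/def2-TZVP this step's barrier is 29.6 kcal/mol, at ωB97M-V/def2-TZVP 27.6 kcal/mol: a move by -2.0 kcal/mol. In its class 54 steps are computed alike, median move -1.5 kcal/mol; eight of ten are found in the span from -2.1 kcal/mol to -1.1 kcal/mol: this step lies inside that span. For a next step computed alike expect the barrier at ωB97M-V/def2-TZVP within 0.6 kcal/mol of its barrier at M06-2X/def2-TZVP plus the class's median: in eight of ten cases or more a counted step stayed within the allowance. With nothing added this step's barriers at M06-2X/def2-TZVP and at ωB97M-V/def2-TZVP lie 2.0 kcal/mol apart; the sum with the median, 28.1 kcal/mol, is 0.5 kcal/mol off, within the allowance. None of the 54 steps counted is this step.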